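What sits on the reacting atoms in `CO[C:3](C)=[C:7]=O.c1csc([CH:9]=[O:8])c1>>CO[C@@:3]1(C)[C:7](=O)[O:8][C@@H:9]1c1cccs1`? One reactant is a ketene, `CO[C:3](C)=[C:7]=O`. Its terminal carbon, C3, carries a methoxy group and a methyl group and is joined by a double bond to C7, the central ketene carbon. C7 bears a doubly bonded oxygen and nothing else. The other reactant is an aldehyde on a thiophene ring, `[O:8]=[CH:9]c1cccs1`. C9 is the aldehyde carbon: it has one hydrogen, a double bond to O8, and a bond to the ring carbon next to sulfur. That ring has five members, four carbons and one sulfur.

What does the product ask of these atoms? The product is `CO[C@@:3]1(C)[C:7](=O)[O:8][C@@H:9]1c1cccs1`, a beta-lactone, and it holds a four-membered ring of three carbons and one oxygen. Going round that ring, C3 is bonded to C7, C7 to O8, O8 to C9, and C9 back to C3. C3 keeps its methoxy and methyl groups, C7 keeps its doubly bonded oxygen, and C9 keeps its hydrogen and its thiophene ring. As drawn, C3 and C9 are stereocentres in the product, and the reactants have none.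

Which bonds have to change? C3-C9 forms between the two substituted carbons, and C7-O8 forms between the central ketene carbon and the aldehyde oxygen. C3-C7 drops to a single bond, and C9-O8 drops to a single bond. Two bonds form and none breaks outright, so each reactant gives up one double bond and is tied to the other at both ends of it.

How high is the saddle point on the way to this lactone?

Each number in a solvent rests on single points at the gas-phase geometries, in electronic energy at B3LYP-D3(BJ)/def2-SVP, and is set against the gas phase; the barrier is counted from the complex of the two partners; up to 0.5 kcal/mol counts as about the same. The calculation gives this step a barrier of 16.6 kcal/mol in the gas phase.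

The conductor-like model lowers the barrier by 1.3 kcal/mol in acetonitrile and lowers it by 0.6 kcal/mol in toluene. SMD lowers the barrier by 1.1 kcal/mol in acetonitrile and lowers it by 0.5 kcal/mol in toluene: the second counts as about the same as in the gas phase. Which of the two continuum models is used, the conductor-like one or SMD, moves the barrier by no more than 0.5 kcal/mol for either solvent.

Charges are IAO charges. The labelled atoms are C3, the ketene carbon with the methoxy and methyl groups, C7, the central ketene carbon, C9, the aldehyde carbon, and O8, the aldehyde oxygen; at them C3-C9 forms, C7-O8 forms, C3-C7 drops to a single bond and C9-O8 drops to a single bond. Signs aside, the labelled atoms bear about as much charge at the transition state as at the reactant end of the path. Take 100 steps computed alike whose labelled atoms bear about as much charge, signs aside, at the transition state: acetonitrile in the conductor-like model lowers the barrier in 51 of them, leaves it about the same in 33 and raises it in 16; this step is among the 51 with the lower barrier; in SMD acetonitrile lowers this step's barrier.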